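Start with the drawing, `C1=C[C@@H:3]([OH:9])[C@@H:8]([CH3:1])C1>>C(=C/[CH:3]=[O:9])/C[CH:8]=[CH2:1].[H][H]`: on the left, a hydroxyl group (O9, with its hydrogen H9) on C3 and a methyl group (C1, with H1 among its three hydrogens) on the neighbouring ring carbon C8. The reactant `C[C@H]1CC=C[C@H]1O` is a cyclopentene; on the right stand the open-chain dienal `C=CC/C=C\C=O` and molecular hydrogen `[H][H]`. What changes in this step is this: a hydrogen-hydrogen bond forms, a carbon-carbon bond breaks, a carbon-hydrogen bond breaks, a hydrogen-oxygen bond breaks, a carbon-carbon single bond becomes a double bond and a carbon-oxygen single bond becomes a double bond; the class of this step holds steps that start from one molecule, taken from two public data sets and computed anew, that share one pattern of such changes with it. For the class it counts which bonds change and which of them share an atom, nothing else in the molecule; no member has more than 8 non-hydrogen atoms.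

Now the atoms one at a time. C3 carries, besides O9 and C8, one hydrogen and a carbon of the ring alkene, so the hydroxyl carbon is allylic. C8 carries, besides C3 and C1, one hydrogen and the ring methylene. O9-H9 breaks and C1-H1 breaks, and H1-H9 forms: these two hydrogens leave as one molecule. C8-C3 breaks; this is the ring bond between the two substituted carbons, and the five-membered ring opens. At the saddle point the reacting atoms form a ring of six atoms: H9, O9, C3, C8, C1 and H1. C3-O9 rises to a double bond: C3 is now an aldehyde carbon. C1-C8 rises to a double bond: C8 now bears C1 as a terminal methylene, the end of a vinyl group.

In this class one molecule passes through the saddle point; its barriers here are measured from the minimum at the reactant end of the path, at B3LYP-D3(BJ)/def2-SVP, on that level's own geometries and harmonic frequencies, the gas ideal at 1 atm, 298.15 K. A free energy of activation holds more than the electronic barrier: the changes in zero-point energy and thermal enthalpy, and the entropy change times minus the temperature. A correction of -6.9 kcal/mol leads from this step's barrier of 75.9 kcal/mol in electronic energy to 69.0 kcal/mol in free energy. Over 41 counted steps of the class: a median correction of -7.5 kcal/mol, -8.7 kcal/mol to -5.5 kcal/mol for four in five; this step's correction lies inside that range. On a further step of the class take 7.5 kcal/mol off the electronic barrier and keep a margin of 2.0 kcal/mol: that held in at least four of five counted steps. Here: 75.9 kcal/mol less 7.5 kcal/mol leaves 68.4 kcal/mol, against 69.0 kcal/mol computed: 0.6 kcal/mol apart, inside the margin. On the same geometries the more reliable ωB97M-V/def2-TZVP gives this step an electronic barrier of 86.2 kcal/mol.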